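The bonds to be made and broken in `O=[N+]([O-])c1ccc([Se@@:1]([CH2:6][CH3:8])=[O:7])cc1>>[CH2:8]=[CH2:6].O=[N+]([O-])c1ccc([Se:1][OH:7])cc1` are three: H8-O7 forms, and H8-C8 and C6-Se1 break.

The step drawn here, read from left to right, is a selenoxide syn elimination.

What is the starting molecule? It is `[CH3:8][CH2:6][Se@@:1](=[O:7])c1ccc([N+](=O)[O-])cc1`. Se1 is drawn as a stereocentre and carries three groups: O7 by a double bond, an ethyl group through its methylene carbon C6, and a benzene ring with a nitro group para to Se1.

Where does the hydrogen start and end? H8 sits on C8, the methyl carbon of the ethyl group. O7 and C8 are linked through Se1 and C6. H8 passes from C8 to O7.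

What comes away from selenium? C6 and C8 leave as ethene, `[CH2:8]=[CH2:6]`, and C8-C6 rises to a double bond.

What remains? The second product is `O=[N+]([O-])c1ccc([Se]O)cc1`. Its selenium atom has two bonds, one to a ring carbon and one to oxygen, and that oxygen bears H8. The bond between selenium and oxygen is drawn single in this product and double in the starting molecule.

The structures are the gas-phase ones throughout, and a solvent model is laid on them in single-point calculations; barriers are told in electronic energy, at B3LYP-D3(BJ)/def2-SVP; as its zero a barrier has the reactant at its lowest located minimum.

This step's barrier stands at 18.3 kcal/mol in the gas phase and at 20.9 kcal/mol in a conductor-like polarizable continuum model of acetonitrile, a shift of +2.6 kcal/mol with the change of medium.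

Looking at all 134 counted steps of this class, the median of the shifts is +2.1 kcal/mol, and +0.8 kcal/mol to +3.0 kcal/mol is the span of eight in ten; this step is one of the counted; it lies within that span.

If a further step of this class is in question, the barrier in the gas phase plus 2.1 kcal/mol serves as the estimate of the one in the conductor-like model of acetonitrile; the margin that goes with the estimate is 1.3 kcal/mol, the span's greatest distance from the median; the margin speaks of the shift alone and leaves open whether the continuum model is right; at 1.3 kcal/mol the margin is over half of the median's 2.1 kcal/mol: the rule says which way the barrier shifts rather than how far.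

Carried out on this step, the rule gives 18.3 kcal/mol plus 2.1 kcal/mol, that is 20.4 kcal/mol; computed in the conductor-like model of acetonitrile, the barrier is 20.9 kcal/mol, so that 0.5 kcal/mol lies between the two, inside the margin; with nothing added the gap would be 2.6 kcal/mol. B3LYP-D3(BJ)/def2-SVP puts this step's gas-phase barrier too low: on the same geometries ωB97M-V/def2-TZVP gives 26.1 kcal/mol.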